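`NC(=O)[c:4]1nc[cH:9][n:2][n:1]1.Clc1ccc(C[C:6]#[CH:7])cc1`

Two bonds to make, C4-C7 and C9-C6, and two to break, C4-N1 and N2-C9, all in this step: `NC(=O)[c:4]1nc[cH:9][n:2][n:1]1.Clc1ccc(C[C:6]#[CH:7])cc1>>NC(=O)[c:4]1nc[cH:9][c:6](Cc2ccc(Cl)cc2)[cH:7]1.[N:2]#[N:1]`. Partner A is `NC(=O)[c:4]1nc[cH:9][n:2][n:1]1`, which bears N1, N2, C4 and C9, and partner B is `[CH:7]#[C:6]Cc1ccc(Cl)cc1`, which bears C6 and C7. As drawn, from left to right, this step is a Diels-Alder reaction of a triazine or pyridazine with an alkyne in which dinitrogen leaves in the same kinetic step. From the saddle point the path followed at this level leads down to the aromatic ring and dinitrogen and passes the bicyclic adduct's geometry without stopping at a minimum.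

Now the drawing itself. In partner A, C4 carries the carboxamide group and C9 carries only a hydrogen; N1 and N2 are bonded to each other and leave the ring as dinitrogen. In partner B, C7 is the terminal alkyne carbon with its hydrogen, while C6 carries the methylene that links to the chlorophenyl ring. C4, with the carboxamide group, gets C7, the end with the hydrogen; C9 gets C6, the end with the methylene. The two ends differ on both partners, and that leaves several open questions. Do C4-C7 and C9-C6 grow in step, or does one run ahead? Have C4-N1 and N2-C9 started to give way at the saddle point? Which way does charge flow between the partners? Where does the saddle point lie between the two ends of the path, and how high is it?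

A note on terms before going on: the bond orders are of Wiberg's kind, in the IAO basis and the charges are IAO charges, at B3LYP-D3(BJ)/def2-SVP.

Start with the geometry. The saddle point has lengths of 2.13 Å for C4-C7 and 2.21 Å for C9-C6 and 1.39 Å for C4-N1 and 1.38 Å for N2-C9 at the transition state. For comparison, the two ring bonds start from C4-N1 at 1.33 Å at the reactant end of the path and N2-C9 at 1.33 Å. The new bonds end with C4-C7 at 1.40 Å at the product end of the path and C9-C6 at 1.40 Å.

Bond orders tell how far each bond has travelled. The bond order of C4-C7 at the transition state, 0.36, and that of C9-C6, 0.32, are about the same. In terms of progress, C4-C7 has made 26% of its change in bond order at the transition state, and C9-C6 has made 23% of its change in bond order. C4-C7 and C9-C6 are about equally far along at the transition state, and along the path C4-C7 and C9-C6 change together. Turning to the ring bonds, C4-N1 has made 17% of its change in bond order at the transition state, and N2-C9 has made 15% of its change in bond order. Set against the new bonds, along the path C4-N1 lags behind C4-C7, and along the path N2-C9 lags behind C9-C6.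

For the position of the saddle point, the four forming and breaking bonds have made 20% of their change in bond order on average at the transition state, and the saddle point is early. As for the shape of the path, the path runs in two stages through a single transition state, with no minimum between them. On the flow of charge, partner B has given up 0.10 e of charge at the transition state, and partner A has taken up 0.10 e of charge at the transition state.

Last come the energies. For these, here the level is ωB97M-V/def2-TZVP//B3LYP-D3(BJ)/def2-SVP in the gas phase, energies are told in electronic energy and a barrier is measured from the complex of the two partners, save where something else is named. The calculation puts the climb at a barrier of 26.2 kcal/mol above the complex of the two partners, in electronic energy at ωB97M-V/def2-TZVP//B3LYP-D3(BJ)/def2-SVP in the gas phase. The step closes with a reaction energy that comes to -103.2 kcal/mol between the minima at the two ends of the path, in electronic energy at ωB97M-V/def2-TZVP//B3LYP-D3(BJ)/def2-SVP in the gas phase.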